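`C[C@@H:8]1[CH:9]=[C:1](c2ccccc2F)[CH2:4][C:3](=O)[O:7]1`

The reactant is a six-membered unsaturated lactone with two substituents. A methyl group sits on C8, the carbon bonded to the ring oxygen O7, and a fluorinated aryl group sits on C1, one end of the ring double bond C1-C9. The other neighbour of C1 is the methylene carbon C4, which is joined to the carbonyl carbon C3. The step as drawn is `C[C@@H:8]1[CH:9]=[C:1](c2ccccc2F)[CH2:4][C:3](=O)[O:7]1>>C/[CH:8]=[CH:9]/[C:1](c1ccccc1F)=[CH2:4].O=[C:3]=[O:7]`. The step drawn here, read from left to right, is a retro-hetero-Diels-Alder loss of carbon dioxide from a 3,6-dihydro-2-pyranone to a diene. Two bonds break, C4-C3 and C8-O7. C1-C9 drops to a single bond, and C4-C1, C9-C8 and O7-C3 each rise to a double bond.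

From the structures one would expect the electrons to shift around the ring in one motion. The extrusion should be demanding because a carbonyl double bond should be a poor partner in either direction. The forecaster reasoned that the saddle point would have to stretch two sigma bonds while the new carbon-oxygen pi bond was only partly formed. The forecaster reasoned that the methyl group should ease the weakening of C8-O7 slightly and that the conjugated aryl group should lower the barrier a little. The forecaster reasoned that the stability of carbon dioxide and the conjugation of the diene should outweigh the loss of two sigma bonds, and that the extrusion would run downhill.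

Energies are given in electronic energy at ωB97M-V/def2-TZVP//B3LYP-D3(BJ)/def2-SVP in the gas phase, unless something else is named, and a barrier is counted from the reactant at its lowest located minimum. The calculation arrives at a barrier of 38.5 kcal/mol in electronic energy above the reactant at its lowest located minimum at ωB97M-V/def2-TZVP//B3LYP-D3(BJ)/def2-SVP in the gas phase. The blind forecast of 40.0 kcal/mol for the barrier in electronic energy above the reactant at its lowest located minimum at ωB97M-V/def2-TZVP//B3LYP-D3(BJ)/def2-SVP in the gas phase lies 1.5 kcal/mol over the calculated value and counts as a hit.

The count can also start elsewhere, and another starting point yields a barrier of 37.7 kcal/mol in electronic energy above the minimum at the reactant end of the path at ωB97M-V/def2-TZVP//B3LYP-D3(BJ)/def2-SVP in the gas phase.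

Turning to the level of theory, with the saddle point and the minima on both sides kept as optimised at B3LYP-D3(BJ)/def2-SVP, the barrier in electronic energy above the reactant at its lowest located minimum in the gas phase comes to 32.3 kcal/mol at B3LYP-D3(BJ)/def2-SVP, 31.5 kcal/mol at B3LYP-D3(BJ)/6-31G(d), 42.0 kcal/mol at M06-2X/6-31G(d), 36.4 kcal/mol at ωB97X-D/6-311+G(d,p) and 38.5 kcal/mol at ωB97M-V/def2-TZVP. Set against the level of the geometries, in electronic energy in the gas phase, the change from B3LYP-D3(BJ)/def2-SVP to B3LYP-D3(BJ)/6-31G(d)//B3LYP-D3(BJ)/def2-SVP moves the barrier, counted from the reactant at its lowest located minimum, by 0.8 kcal/mol, which counts as about the same. The next comparison concerns a different functional: in electronic energy in the gas phase, the change from B3LYP-D3(BJ)/def2-SVP to M06-2X/6-31G(d)//B3LYP-D3(BJ)/def2-SVP raises the barrier, counted from the reactant at its lowest located minimum, by 9.7 kcal/mol. A third comparison completes the series: in electronic energy in the gas phase, the change from B3LYP-D3(BJ)/def2-SVP to ωB97X-D/6-311+G(d,p)//B3LYP-D3(BJ)/def2-SVP raises the barrier, counted from the reactant at its lowest located minimum, by 4.1 kcal/mol.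

The path ends with a 2.3 kcal/mol reaction energy in electronic energy between the minima at the two ends of the path at ωB97M-V/def2-TZVP//B3LYP-D3(BJ)/def2-SVP in the gas phase. The path also shows a 1.5 kcal/mol reaction energy in electronic energy between the minima at the two ends of the path at B3LYP-D3(BJ)/def2-SVP in the gas phase. The step has a 3.9 kcal/mol reaction energy in electronic energy between the separate, relaxed molecules of the two sides at ωB97M-V/def2-TZVP//B3LYP-D3(BJ)/def2-SVP in the gas phase. The blind forecast of -8.0 kcal/mol for the reaction energy in electronic energy between the separate, relaxed molecules of the two sides at ωB97M-V/def2-TZVP//B3LYP-D3(BJ)/def2-SVP in the gas phase lies 11.9 kcal/mol under the calculated value.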